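`COC(=O)Cc1cc[c:9]([N:1]=[N+:4]=[N-:5])[n:6]c1`

C9 of the pyridine ring carries the azide group, and N6, the ring nitrogen, is bonded directly to C9, so the azide stands on the ring atom next to that nitrogen. The reactant is `COC(=O)Cc1cc[c:9]([N:1]=[N+:4]=[N-:5])[n:6]c1`. Its azide is a chain of three nitrogen atoms: N1 is bonded to C9, N4 is the central atom with a formal positive charge, and N5 is the terminal atom with a formal negative charge. C9 has a ring carbon bearing hydrogen as its other ring neighbour, and N6 likewise has a ring carbon bearing hydrogen as its second neighbour. The only other substituent on the pyridine is a side chain made of a methylene group joined to a methyl ester group. Its ring carbon lies two ring bonds from N6 and three ring bonds from C9 along either path around the ring. In the reaction, N6-N5 forms between the ring nitrogen and the terminal nitrogen of the azide. This is the one new bond, and no bond breaks as drawn. The molecule closes on itself, and its atoms are the same on both sides of the arrow. The product is `COC(=O)Cc1cc[c:9]2[n:1][n:4][n:5][n:6]2c1`. It is bicyclic, with a five-membered ring of four nitrogen atoms and one carbon atom sharing an edge with a six-membered ring. The new ring runs from C9 through N1, N4 and N5 to N6 and back to C9, and C9 and N6 are the two atoms shared by both rings. The formal charges of the azide are gone from the drawn product. The methylene group and the methyl ester group stay on the same ring carbon of the six-membered ring, unchanged as drawn.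

This reaction's class has a card, which rests on 53 reactions of our own computing; each is, as drawn, an azide-tetrazole ring closure, and has a path that joins its two ends; all of them start from a 2-azidopyridine with a group at position 5. Energies are electronic energies at ωB97M-V/def2-TZVP//B3LYP-D3(BJ)/def2-SVP in the gas phase; a barrier counts from the minimum at the reactant end of the path. Eight of ten barriers of the card lie between 19.9 kcal/mol and 20.5 kcal/mol; the median is 20.2 kcal/mol. As an estimate for a member left out, the median of the others has a mean absolute error of 0.2 kcal/mol; for 100% of the members it lies within two kcal/mol. The card's estimate for this reaction, made without it, comes to 20.2 kcal/mol. Calculated, the barrier is 20.0 kcal/mol. This barrier lies at the lower edge of the span in which eight of ten of the card's barriers lie. The estimate missed by 0.2 kcal/mol, too high; that is about as large as the card's mean error of 0.2 kcal/mol. At the saddle point, for N6-N5 the card's middle eight tenths run from 1.97 Å to 1.98 Å, the card's estimate is 1.98 Å, the calculated length 1.98 Å. By how far its bonds have changed, this is an early transition state.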